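`[N-:6]=[N+:3]=[O:1].CC(=O)O[C:8]1=[CH:2]CCCC1`

The oxygen of an acetate group sits directly on C8 of `CC(=O)O[C:8]1=[CH:2]CCCC1`, a six-membered carbocycle with one double bond, drawn between C8 and C2, and C2 bears a single hydrogen. The partner, `[N-:6]=[N+:3]=[O:1]`, is a chain of three atoms, with a negative formal charge on terminal N6, a positive formal charge on N3 in the middle, and O1 at the other end. The right-hand side is one molecule, `CC(=O)O[C@:8]12CCCC[C@H:2]1[N:6]=[N:3][O:1]2`.

As drawn, from left to right, this step is a 1,3-dipolar cycloaddition of nitrous oxide to an alkene.

Two bonds form on the way to the product. O1-C8 joins the oxygen end of the chain to the carbon that bears the acetate group, and N6-C2 joins the nitrogen end to the carbon that bears the hydrogen. C8-C2 drops to a single bond. O1-N3, drawn double in the reactant, drops to a single bond. The two formal charges of the chain are gone on the product side. The new ring has five members, O1, N3, N6, C2 and C8, and it shares C8-C2 with the six-membered carbocycle. C8 now carries two oxygen atoms, O1 and the acetate oxygen. C8 and C2 are both drawn as stereocentres at the ring fusion. Every atom of both reactants is found in the product, and no fragment is lost.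

Each reaction energy is the difference between the separate, relaxed molecules of the two sides: what the product side has, less what the reactant side has; throughout this class two molecules become one; the geometries, the harmonic frequencies and the energies all come from one level, B3LYP-D3(BJ)/def2-SVP in the gas phase. A correction of +3.0 kcal/mol leads from this step's reaction energy of -11.7 kcal/mol in electronic energy to -8.7 kcal/mol with zero-point energy. Every vibration keeps some energy even at absolute zero, its zero-point energy; two molecules end as one, so free motion has turned into further vibrations, and the product side holds more zero-point energy. Over 22,029 computed steps of every class in which two molecules become one (up to 28 non-hydrogen atoms), the corrections have their median at +4.5 kcal/mol; +3.4 kcal/mol to +5.6 kcal/mol holds four in five; for a similar step of a class not counted here: add 4.5 kcal/mol to its electronic reaction energy; margin 1.1 kcal/mol. That margin comes from the classes counted, most of them cycloadditions, and holds less often outside them. In this class by itself 152 steps are counted: a median correction of +3.0 kcal/mol, with four in five from +2.5 kcal/mol to +3.4 kcal/mol; this step's own correction lies inside that range. The finer rule puts the reaction energy with zero-point energy of a further step of the class at its electronic reaction energy plus 3.0 kcal/mol, margin 0.5 kcal/mol, as far as that range reaches from the median; the margins told here describe the correction's spread, not the reaction energy's accuracy. For this step the coarser estimate is -7.2 kcal/mol, the computed value -8.7 kcal/mol: 1.5 kcal/mol away, outside the coarser rule's margin of 1.1 kcal/mol. With the class's median, -11.7 kcal/mol plus 3.0 kcal/mol, the estimate for this step, -8.7 kcal/mol, meets the computed value to the tenth; the nearer estimate is the class's.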